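`C/[CH:2]=[N+:6](/C)[O-:5].COCC[C:4]#[CH:3]>>COCC[C:4]1=[CH:3][C@H:2](C)[N:6](C)[O:5]1`

`C/[CH:2]=[N+:6](/C)[O-:5].FC(F)(F)OC[C:4]#[CH:3]>>C[C@H:2]1[N:6](C)[O:5][C:4](COC(F)(F)F)=[CH:3]1`

The two reactions shown share their class: either one, taken from left to right as drawn, is a 1,3-dipolar cycloaddition of a nitrone to an alkyne.

The methoxymethyl member and the trifluoromethoxy member have the same nitrone on the left-hand side: C2 carries a hydrogen and a methyl group and is double-bonded to N6, which bears a methyl group and the positive formal charge and is bonded to O5, the atom with the negative formal charge. The other molecule on that side is in each case a terminal alkyne, with the triple bond C3-C4 between the hydrogen-bearing C3 and the substituted C4. On the right-hand side of each reaction stands one neutral molecule with a ring of five atoms: C2, C3, C4, O5 and N6. Two bonds are new there, C2-C3 and O5-C4. The double bond C2-N6 drops to a single bond, and C3-C4 is a double bond in the ring. The formal charges on N6 and O5 are gone. The one changed group stands on the methylene unit bonded to C4: the methoxymethyl member has the methoxymethyl group there, the trifluoromethoxy member the trifluoromethoxy group. On both sides of each reaction the group sits on that methylene unit, next to C4, and in the product it lies outside the ring.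

The structures of reactants and products were optimised once, at B3LYP-D3(BJ)/def2-SVP, and both levels use them; neither the kind of energy nor the medium changes: each number is an electronic reaction energy in the gas phase; either member's reaction energy is a difference between the separate, relaxed molecules of the two sides: right-hand side less left-hand side; a difference of 1.0 kcal/mol or less is too close to call; above that, the lower reaction energy is the more negative or less positive one.

At B3LYP-D3(BJ)/def2-SVP the reaction energy of the methoxymethyl member is -49.9 kcal/mol and that of the trifluoromethoxy member -51.0 kcal/mol; the trifluoromethoxy member's reaction energy is the lower of the two, by 1.1 kcal/mol.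

At ωB97M-V/def2-TZVP, -49.7 kcal/mol is computed as the reaction energy of the methoxymethyl member, -51.5 kcal/mol as that of the trifluoromethoxy member; the difference comes to 1.8 kcal/mol, and the lower value belongs to the trifluoromethoxy member.

Run the trifluoromethoxy member's reaction forwards and the methoxymethyl member's backwards, on paper: the energy of that exchange is the trifluoromethoxy member's reaction energy less the methoxymethyl member's.

As the level changes, the methoxymethyl member's reaction energy shifts by +0.2 kcal/mol, the trifluoromethoxy member's by -0.5 kcal/mol; that takes the difference from -1.1 kcal/mol to -1.8 kcal/mol: a change of 0.7 kcal/mol.

For this class the count runs over 293 pairs, which draw on 297 reactions: the median sizes are 0.9 kcal/mol for the shift of a reaction energy and 0.7 kcal/mol for the change of a difference; in eight pairs out of ten the change stays at 1.9 kcal/mol or less; of 188 pairs with a lower member at B3LYP-D3(BJ)/def2-SVP, that member is still the lower at ωB97M-V/def2-TZVP in 174, the other one in none, and the call is too close in 14; this pair is part of that count.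

For one more pair from the class, no correction is applied: the difference at B3LYP-D3(BJ)/def2-SVP is taken over at ωB97M-V/def2-TZVP, and eight times out of ten that misses by 1.9 kcal/mol or less; the lower member stays the lower in 174 of 188 pairs that can be ranked; for a single reaction energy the median shift is 0.9 kcal/mol, above the difference's 0.7 kcal/mol yet under two times that; the accuracy of either level is not what these counts test.

For this pair the rule is off by 0.7 kcal/mol, a miss within the 1.9 kcal/mol that covers eight pairs in ten; at B3LYP-D3(BJ)/def2-SVP as at ωB97M-V/def2-TZVP, the lower reaction energy belongs to the trifluoromethoxy member.

How often such an estimate holds was counted on some computed cases of the class; for further cases it may hold less often.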